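Bonds to make and break, read off `Clc1cc[n:2]cc1.Clc1ccc([C:1](=[O:4])[O:8][OH:9])cc1>>Clc1cc[n+:2]([O-:9])cc1.Clc1ccc([C:1]([OH:4])=[O:8])cc1`: N2-O9 and H9-O4 form, O9-H9 and O9-O8 break. As drawn, from left to right, this step is an oxidation of a pyridine at nitrogen to its N-oxide by a peracid.

The pyridine, `Clc1cc[n:2]cc1`, is a six-membered ring with N2 as its single nitrogen, bonded to two ring carbons and uncharged as drawn; chlorine stands on the ring carbon opposite N2. The peracid, `[O:4]=[C:1]([O:8][OH:9])c1ccc(Cl)cc1`, has a benzene ring with chlorine on one carbon and C1 on the carbon opposite. C1 carries a double bond to O4 and a single bond to O8. O8 is joined to O9, and O9 holds H9, which ends the chain.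

O9 leaves O8 and passes to N2. In the product `[O-:9][n+:2]1ccc(Cl)cc1`, N2 has three neighbours, two ring carbons and O9, with a formal positive charge on N2 and a formal negative charge on O9. H9 leaves O9 and passes to O4. C1-O4 drops to a single bond and O8-C1 rises to a double bond. The other product, `[O:8]=[C:1]([OH:4])c1ccc(Cl)cc1`, is a carboxylic acid: O4 now bears the former H9, and O8 is the carbonyl oxygen on C1.

The structures are the gas-phase ones throughout, and a solvent model is laid on them in single-point calculations; as its zero a barrier has the separated molecules; every barrier here is an electronic energy at B3LYP-D3(BJ)/def2-SVP. In the gas phase this step's barrier is 11.5 kcal/mol; in a conductor-like polarizable continuum model of acetonitrile it is 6.4 kcal/mol, a shift of -5.1 kcal/mol with the change of medium. In the class as counted, 56 steps, the shift of the barrier has -4.6 kcal/mol as its median and -5.3 kcal/mol to -3.6 kcal/mol as the span of eight in ten; this step, itself counted, lies within that span. If a further step of this class is in question, take 4.6 kcal/mol off its barrier in the gas phase to estimate the one in the conductor-like model of acetonitrile; the margin that goes with the estimate is 1.0 kcal/mol (so far does the span reach from its median); no error of a continuum model is in that margin, only the spread of the shift. Worked through for this step, 11.5 kcal/mol less 4.6 kcal/mol equals 6.9 kcal/mol; in the conductor-like model of acetonitrile the calculation finds 6.4 kcal/mol, a distance of 0.5 kcal/mol, inside the margin; the barrier in the gas phase, left as it is, lies 5.1 kcal/mol from the value computed in the conductor-like model of acetonitrile.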